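On seeing `O=[C:3]=[CH:5]/[CH:7]=[C:8](/c1ccccc1F)[CH:9]=[CH2:4]>>O=[C:3]1[CH2:4][CH:9]=[C:8](c2ccccc2F)[CH:7]=[CH:5]1`, the forecaster thought that the ketene carbon C3 would be strongly electrophilic.

The step drawn here, read from left to right, is a six-electron ring closure of a dienylketene to a cyclohexa-2,4-dienone.

I read the chain for myself before going further. C3 carries the oxygen and is doubly bonded to C5. C5 is joined to C7, C7 is doubly bonded to C8, and C8 is joined to C9. C9 is doubly bonded to the methylene carbon C4. The fluorophenyl group sits on C8. The two ends of the chain are C3 and C4, so C3-C4 forms and closes the ring. The product ring as drawn has six atoms. The remaining bonds shift. C5-C7 rises to a double bond, and so does C8-C9. C3-C5, C7-C8 and C9-C4 each drop to a single bond. C3 keeps its oxygen as a ketone carbonyl. C4 becomes a ring methylene. I commit to that bookkeeping.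

Now the rest of the forecast. The forecaster reasoned that C4 would be the nucleophilic end of the chain. It argued that this polarity would make the closure easier than that of a plain triene. It expected a barrier below that of an ordinary triene closure. The forecaster reasoned that turning a ketene into a ketone within a six-membered ring would release energy. It concluded that the transition state should come early and that the forming bond should still be long there.

I open the calculation and take the shape of the path. The path runs in one stage, and the saddle point has a single imaginary frequency of 484i cm-1.

How long is the new bond at that point? The optimised structure has C3-C4 at 2.20 Å at the transition state. The forecast of 2.20 Å for C3-C4 was exactly right, which counts as a hit. Then comes C3-C4 at 1.53 Å at the product end of the path.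

Next I want bond orders, and I fix their meaning: the charges are IAO charges and the bond orders are of Wiberg's kind, in the IAO basis. The saddle point has a C3-C4 bond order of 0.28 at the transition state. C3-C4 has made 27% of its change in bond order. Along the chain I read a C5-C7 bond order of 1.30 and a C8-C9 bond order of 1.22. The three remaining bonds stand at a C3-C5 bond order of 1.44, a C7-C8 bond order of 1.48 and a C9-C4 bond order of 1.61.

Where on the path does the saddle point stand? The blind forecast that the transition state would be early holds: the transition state is early.

Two atoms are left to read. For the ketene carbon I note a charge of 0.45 e on C3 at the reactant end of the path and a charge of 0.40 e on C3 at the transition state. For the methylene carbon I note a charge of -0.29 e on C4 at the reactant end of the path and a charge of -0.33 e on C4 at the transition state.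

I turn to energy, where what follows is electronic energy at B3LYP-D3(BJ)/def2-SVP in the gas phase wherever nothing else is named, with each barrier counted from the minimum at the reactant end of the path. The ends of the path come first, with a reaction energy in electronic energy between the minima at the two ends of the path at B3LYP-D3(BJ)/def2-SVP in the gas phase that comes to -28.7 kcal/mol.

How high is the climb? I check it from several sides before I commit. One answer is a barrier of 9.4 kcal/mol in electronic energy above the minimum at the reactant end of the path at ωB97X-D/def2-SVP//B3LYP-D3(BJ)/def2-SVP in the gas phase. A second is a barrier of 7.4 kcal/mol in electronic energy above the minimum at the reactant end of the path at B3LYP-D3(BJ)/def2-TZVP//B3LYP-D3(BJ)/def2-SVP in the gas phase. A third is a barrier of 6.6 kcal/mol in electronic energy above the minimum at the reactant end of the path at B3LYP/6-31G(d)//B3LYP-D3(BJ)/def2-SVP in the gas phase.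

Continuum media come next. Going from the gas phase to the SMD (solvation model based on density) continuum model of toluene at B3LYP-D3(BJ)/def2-SVP, in electronic energy, moves the barrier, counted from the minimum at the reactant end of the path, by 0.4 kcal/mol, which counts as about the same. Going from the gas phase to the SMD (solvation model based on density) continuum model of acetonitrile at B3LYP-D3(BJ)/def2-SVP, in electronic energy, moves the barrier, counted from the minimum at the reactant end of the path, by 0.5 kcal/mol, which counts as about the same.

The figure I keep is a barrier of 6.5 kcal/mol in electronic energy above the minimum at the reactant end of the path at B3LYP-D3(BJ)/def2-SVP in the gas phase. The blind forecast of 14.0 kcal/mol for the barrier in electronic energy above the minimum at the reactant end of the path at B3LYP-D3(BJ)/def2-SVP in the gas phase was 7.5 kcal/mol too high.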